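Given `C/[N:4]=[N:2]/[NH:9][CH2:1]C>>C/[N:4]=[N+:2](/[NH-:9])[CH2:1]C`, with C1-N2 to form and C1-N9 to break, what happens at the labelled atoms in this step, and how high is its barrier? The bonds that change in this step: a carbon-nitrogen bond forms and a carbon-nitrogen bond breaks; the members of its class, steps that start from one molecule, drawn from two public data sets and recomputed here, share this pattern. In the steps of one class the same bonds change and the same ones share an atom; the members have at most 9 non-hydrogen atoms.

The reactant is an open chain of three nitrogen atoms, N9, N2 and N4, capped by an ethyl group at one end and a methyl group at the other. N9 bears one hydrogen and the ethyl group, whose methylene carbon is C1; besides N9, this carbon carries two hydrogens and the methyl carbon of the ethyl group. N2 is the middle nitrogen, with a single bond to N9, a double bond to N4 and no carbon attached. N4 bears the methyl group. No atom of the reactant carries a formal charge as drawn. C1 and N2 are both bonded to N9, and the step exchanges N9 for N2 as the nitrogen partner of C1. With the new bond C1-N2, the product has the ethyl group on the middle nitrogen: N2 bears a formal positive charge, and N9, with its one hydrogen, bears a formal negative charge.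

In this class one molecule passes through the saddle point; level, geometries and harmonic frequencies: B3LYP-D3(BJ)/def2-SVP, gas phase; both barriers count from the minimum at the reactant end of the path. To the electronic barrier is added the change in zero-point energy, the energy that a molecule's vibrations keep even at absolute zero. -2.7 kcal/mol: that is the correction of this step, whose barrier is 76.5 kcal/mol in electronic energy and 73.8 kcal/mol with zero-point energy. The class is counted over 49 steps: their median correction is -2.2 kcal/mol, and four in five of them fall between -3.1 kcal/mol and -1.4 kcal/mol; the step told here lies inside that range. The rule to carry over: electronic barrier less 2.2 kcal/mol gives the barrier with zero-point energy, within 0.9 kcal/mol for at least four in five counted steps. Checked on this step itself: 74.3 kcal/mol from the rule, 73.8 kcal/mol from the calculation, a distance of 0.5 kcal/mol, inside the margin.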